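Student: How close can somebody get to the transition state of this cycloaddition from the drawn structures alone, and where does the calculation land?

Begin with what the forecaster could see. It had the drawn structures of both molecules and of the product, the list of bonds that change, and the method that was to be applied. It saw no energy, no length and no bond order from the calculation. To fix the names, partner A is `CS[c:4]1[cH:6][cH:7][cH:2]o1`, which bears C2, C4, C6 and C7, and partner B is `C/[CH:9]=[CH:8]\C#N`, which bears C8 and C9. The drawing shows a five-membered ring with one oxygen atom in partner A, and a methylthio group on C4. In partner B the cyano group stands on C8 and a methyl group on C9. Two new bonds form, C4-C9 and C2-C8, and the product is a bicycle with an oxygen bridge.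

Now the reasoning. The forecaster reasoned that the methylthio group would push electron density toward C2, and that the cyano group would make C9 the electrophilic end of the alkene. It reasoned that the pairing asked about, C2 with C8 and C4 with C9, would miss the best electronic match. The forecaster thought that the ring of partner A would give up its special stabilisation unwillingly, and that the methyl group on C9 would resist the approach. It also expected a cost for bringing two molecules together. From all this it expected a barrier somewhat above that of the simplest cycloadditions of this kind. On the geometry, the forecaster argued that C4 and C9 both carry a substituent, so it expected this pair to stay apart at the saddle point while C2 and C8 would come close. On the position, the forecaster thought that a weak driving force would push the saddle point toward the product side, and it thought that the long contact would pull it back, so its guess was central.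

Turn to the optimised saddle point, an exo arrangement in which the reacting atoms form a ring of six atoms. The vibrational analysis shows a single imaginary frequency of 523i cm-1. Take the substituted pair of carbon atoms: the optimised structure has C4-C9 measuring 2.10 Å at the transition state. On this distance, the forecast of 2.55 Å for C4-C9 is 0.45 Å longer than the calculated value. The other contact appears with C2-C8 measuring 2.12 Å. The forecast of 2.12 Å for C2-C8 is exactly the calculated value and counts as a hit.

How far have these bonds come? A word on definitions is needed here: the bond orders are of Wiberg's kind, in the IAO basis and the charges are IAO charges, at B3LYP-D3(BJ)/def2-SVP. By this measure C4-C9 has made 50% of its change in bond order at the transition state, and C2-C8 has made 47% of its change in bond order. The same analysis returns a synchronicity of 0.97 at the transition state. As to where the saddle point lies on the path, the blind forecast that the transition state would be central holds: the saddle point is central.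

The energies remain, and they need a convention: the level is PBE0-D3(BJ)/def2-SVP//B3LYP-D3(BJ)/def2-SVP in the gas phase and the energies are given in free energy (low modes after Grimme, 1 atm), unless something else is named; a barrier is counted from the separated molecules. Splitting the climb into parts, the calculation finds 27.3 kcal/mol of electronic energy to distort partner A into its transition-state shape at B3LYP-D3(BJ)/def2-SVP in the gas phase. For the alkene it is 18.0 kcal/mol of electronic energy to distort partner B into its transition-state shape at B3LYP-D3(BJ)/def2-SVP in the gas phase. Against these stands an electronic interaction energy of -24.3 kcal/mol between the two distorted partners at the transition state at B3LYP-D3(BJ)/def2-SVP in the gas phase. The product side comes out with a reaction energy of 3.3 kcal/mol in free energy (low modes after Grimme, 1 atm) between the separate, relaxed molecules of the two sides at PBE0-D3(BJ)/def2-SVP//B3LYP-D3(BJ)/def2-SVP in the gas phase. The climb itself amounts to a 32.9 kcal/mol barrier in free energy (low modes after Grimme, 1 atm) above the separated molecules at PBE0-D3(BJ)/def2-SVP//B3LYP-D3(BJ)/def2-SVP in the gas phase. For this height, the blind forecast of 31.0 kcal/mol for the barrier in free energy (low modes after Grimme, 1 atm) above the separated molecules at PBE0-D3(BJ)/def2-SVP//B3LYP-D3(BJ)/def2-SVP in the gas phase lies 1.9 kcal/mol under the calculated value and counts as a hit. For steps of this kind the more reliable ωB97M-V/def2-TZVP puts the barrier about 9 kcal/mol higher than PBE0-D3(BJ)/def2-SVP does.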